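In the reactant `O=CC[NH:5][CH:4]=O` the reacting atoms are the amide nitrogen N5, its hydrogen H5, the formyl carbon C4 and the formyl hydrogen H4. C4 also carries the carbonyl oxygen. N5 also carries a methylene group, and that methylene bears an aldehyde group. The whole step is `O=CC[NH:5][CH:4]=O>>[H][H].O=CC[N:5]=[C:4]=O`. N5-H5 breaks. C4-H4 breaks. H5-H4 forms as a new bond between the two hydrogens. N5-C4 is drawn single in the reactant and rises to a double bond in the product `O=[C:4]=[N:5]CC=O`, where nitrogen, carbon and oxygen stand in a cumulated array. The other product is `[H][H]`. H5, N5, C4 and H4 make up a ring of four atoms at the saddle point.

What would one expect of this ring from the structures alone? The forecaster reasoned that H4 would act as the hydride-like partner and that H5 would act as the proton-like partner. The forecaster judged the bond from carbon to hydrogen to be the weaker and more polarisable of the two breaking bonds, so it expected this bond to be stretched more than the bond from nitrogen to hydrogen. The forecaster concluded that C4-H4 should be the further along of the two at the saddle point. On the barrier, the forecaster argued that a tight ring of four atoms should give poor orbital overlap, and that the stabilisation of the amide would have to be given up. The forecaster thought the aldehyde tail would be a spectator.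

The geometry of the saddle point comes next. The calculation gives 1.00 Å for H5-H4 and 1.52 Å for C4-H4 and 1.38 Å for N5-H5 at the transition state. For reference, the calculation gives C4-H4 at 1.11 Å in the reactant as the data set optimised it and N5-H5 at 1.02 Å. On the carbon-hydrogen distance, the blind forecast of 1.55 Å for C4-H4 at the transition state came out 0.03 Å too long, which counts as a hit. On the nitrogen-hydrogen distance, the forecast of 1.30 Å for N5-H5 came out 0.08 Å too short, which counts as a hit.

How far has each bond come? A convention is needed here: charges are IAO charges and bond orders are Wiberg bond orders in the IAO basis, at B3LYP-D3(BJ)/def2-SVP on the data set's geometries. On the two breaking bonds: C4-H4 has made 59% of its change in bond order at the transition state, and N5-H5 has made 61% of its change in bond order. On the new bond: H5-H4 has made 36% of its change in bond order. On which breaking bond is further along: the blind forecast that C4-H4 would be further along than N5-H5 at the transition state does not hold: at the transition state, N5-H5 and C4-H4 are about equally far along. The bond between nitrogen and carbon shows an N5-C4 bond order of 1.51 at the transition state. Where the saddle point stands between the two sides is said by the mean: on average the three forming and breaking bonds stand at 52% of their change in bond order, and this is a central transition state.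

Do the two hydrogens differ in charge? For the formyl hydrogen the calculation gives H4 with a charge of 0.09 e in the reactant as the data set optimised it and H4 with a charge of -0.10 e at the transition state. For the amide hydrogen it gives H5 with a charge of 0.27 e in the reactant as the data set optimised it and H5 with a charge of 0.24 e at the transition state.

Only now the energies, with their convention: what follows is electronic energy at B97-D3/def2-mSVP in the gas phase wherever nothing else is named, with each barrier counted from the reactant as the data set optimised it. The energies at B97-D3/def2-mSVP are those of the data set of Grambow, Pattanaik and Green; the set checked that the motion of the imaginary mode fits the bonds that change and reports no path followed down from the saddle point; bond orders, charges and any energy named at B3LYP-D3(BJ)/def2-SVP are ours, on the data set's geometries. The calculation gives an 80.3 kcal/mol barrier in electronic energy at B97-D3/def2-mSVP in the gas phase (above the reactant as the data set optimised it). On the height of this barrier, the blind forecast of 74.0 kcal/mol for the barrier in electronic energy at B97-D3/def2-mSVP in the gas phase (above the reactant as the data set optimised it) came out 6.3 kcal/mol too low. Comparing the two sides, the calculation gives a reaction energy of 17.8 kcal/mol in electronic energy at B97-D3/def2-mSVP in the gas phase (between the two sides as the data set optimised them). For the way back, addition of the two hydrogens to the nitrogen and carbon of the cumulated product, the calculation gives a 62.5 kcal/mol reverse barrier in electronic energy at B97-D3/def2-mSVP in the gas phase (above the products as the data set optimised them together, as one complex).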